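The reaction as drawn is `N#Cc1ccc(/[CH:6]=[CH:2]/[CH2:5][N:7]=[N+:4]=[N-:3])cc1>>N#Cc1ccc([C@H:6]([CH:2]=[CH2:5])[N:3]=[N+:4]=[N-:7])cc1`. On the left, C6 carries a hydrogen and a benzene ring, and that ring bears a cyano group at the position opposite C6. C6 is doubly bonded to C2, and C2 is singly bonded to C5. The three carbons C6, C2 and C5 make up the allyl unit, with C2 in the middle bearing one hydrogen. C5 is a methylene end that carries the azide group through N7. The three nitrogens run N7, N4, N3, and N3 is the free end of the chain. As drawn, from left to right, this step is a [3,3]-sigmatropic shift of an allylic azide (Winstein rearrangement).

Which bonds are made and which are lost? N3-C6 forms, a new bond between the free end of the azide group and the carbon that bears the benzene ring. N7-C5 breaks, and C5 is left with no bond to nitrogen. C5-C2 rises to a double bond, and C2-C6 drops to a single bond. C5 keeps its two hydrogens and C2 its one.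

What happens to the nitrogen chain? It remains a chain of three nitrogens, drawn with two double bonds on either side of the arrow. Its two ends trade roles: N3 is now the atom bound to carbon, and N7 is now the free end.

What is new in the product? C6 now bears four different groups: hydrogen, the benzene ring, the azide group and a vinyl group made of C2 and C5. It is drawn as a stereocentre with one defined configuration, and the reactant has no stereocentre.

Gas phase, electronic energies, barriers from the reactant at its lowest located minimum; the geometries come from B3LYP-D3(BJ)/def2-SVP. -2.8 kcal/mol: by so much this step's barrier moves from B3LYP/def2-SVP, 28.7 kcal/mol, to B3LYP-D3(BJ)/def2-SVP, 25.9 kcal/mol. Among the 46 steps of its class computed alike the median move is -2.7 kcal/mol; between -2.9 kcal/mol and -2.3 kcal/mol lie eight of ten: this step lies inside that span. The barrier at B3LYP/def2-SVP with the class's median added came within 0.4 kcal/mol of the barrier at B3LYP-D3(BJ)/def2-SVP in eight of ten or more of these steps: allow for as much on a next step of the class. On this step itself 28.7 kcal/mol with the median added gives 26.0 kcal/mol, 0.1 kcal/mol from the 25.9 kcal/mol at B3LYP-D3(BJ)/def2-SVP: within that allowance; taken as it is, the barrier at B3LYP/def2-SVP misses that at B3LYP-D3(BJ)/def2-SVP by 2.8 kcal/mol; this step is one of the 46 steps counted.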